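Two reactions are set side by side that differ in one group and in nothing else. In `C=[C:8](/[C:6](C)=[N:3]/C)[CH2:7]O>>C=[C:8]=[C:6](C)[N:3](C)[CH2:7]O` the saturated carbon C7 bears a hydroxy group; in `C=[C:8](/[C:6](C)=[N:3]/C)[CH3:7]>>C=[C:8]=[C:6](C)[N:3](C)[CH3:7]` the same position bears a hydrogen, and C7 is a plain methyl group. In both reactants C7 is bonded to C8, which also carries a terminal methylene group and is bonded to C6. C6 bears a methyl group and is double-bonded to N3, which bears a methyl group of its own. Between reactant and product C7-C8 breaks and C7-N3 forms. In the product C8 is the middle carbon of a cumulated diene, and N3 has three single bonds. The reacting atoms C7, C8, C6 and N3 make a ring of four at the transition state. The varied group therefore sits directly on the atom that exchanges one bond for another.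

From the structures alone, the forecaster pictured C7 bridging its two partners through two weak partial bonds and expected it to be short of electrons there. The forecaster reasoned that the oxygen lone pairs would donate into such a carbon and should stabilise the hydroxy member's transition state. Against this, the forecaster thought that a contact of the hydroxyl hydrogen with the nitrogen lone pair would stabilise the hydroxy reactant, and that added bulk around C7 would cost something as well. The forecaster concluded that donation should outweigh both, with a slim margin expected.

For the energies, barriers are counted from the reactant as the data set optimised it on its own; unless something else is named they are given in electronic energy, in the gas phase, at B3LYP-D3/TZVP. The energies are the RGD1 data set's own, at B3LYP-D3/TZVP; the set assigned each saddle point to its reaction with a trained classifier and reports no path followed from any of them at a DFT level; bond orders and charges are ours, at B3LYP-D3(BJ)/def2-SVP on the data set's geometries. On which barrier lies where: the blind forecast that the hydroxy member would have the lower barrier holds: the barrier in electronic energy at B3LYP-D3/TZVP in the gas phase (above the reactant as the data set optimised it on its own) for the hydrogen member, 95.8 kcal/mol, is higher than that for the hydroxy member, 88.2 kcal/mol. The calculation gives the difference directly: the barrier in electronic energy at B3LYP-D3/TZVP in the gas phase (above the reactant as the data set optimised it on its own) of the hydroxy member lies 7.6 kcal/mol below that of the hydrogen member. On the size of that gap: the blind forecast of 2.0 kcal/mol for the gap by which the hydroxy member would lie below the other, both barriers taken in electronic energy at B3LYP-D3/TZVP in the gas phase (above the reactant as the data set optimised it on its own), came out 5.6 kcal/mol too small.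

The two transition states are now examined bond by bond; the charges are IAO charges and the bond orders are of Wiberg's kind, in the IAO basis, at B3LYP-D3(BJ)/def2-SVP on the data set's geometries. The bond that C7 gives up is C7-C8, and for it the share of its change in bond order that C7-C8 has made at the transition state of the hydrogen member, 57%, and that at the transition state of the hydroxy member, 61%, are about the same. The bond that C7 takes on is C7-N3, and here the share of its change in bond order that C7-N3 has made at the transition state of the hydroxy member, 32%, is smaller than that at the transition state of the hydrogen member, 44%. Within the hydroxy member, at the transition state of the hydroxy member, C7-N3 is less advanced than C7-C8. On the position of the saddle point, the transition state is central in both members. The products are also compared: the reaction energy in electronic energy at B3LYP-D3/TZVP in the gas phase (between the molecules of the two sides, each as the data set optimised it on its own) for the hydrogen member, 24.4 kcal/mol, is higher than that for the hydroxy member, 22.4 kcal/mol.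

The charges on the reacting atoms come next, beginning with the carbon that bears the varied group: the charge on C7 at the transition state of the hydroxy member, 0.03 e, is more positive than that at the transition state of the hydrogen member, -0.32 e. For the nitrogen, the calculation gives that the charge on N3 at the transition state of the hydrogen member, -0.19 e, is more positive than that at the transition state of the hydroxy member, -0.24 e. For the carbon that C7 leaves, the charge on C8 at the transition state of the hydroxy member, -0.25 e, is more negative than that at the transition state of the hydrogen member, -0.17 e. Which of these charges goes with the barrier in this pair? In this pair the lower barrier in electronic energy at B3LYP-D3/TZVP in the gas phase goes with the more negative charge on C8 at the transition state.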